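On seeing `C#Cc1[cH:9][cH:7][n:4][nH:1]1` beside `C#CC1=[C+:9][CH2:7][N-:4][NH:1]1`, the forecaster thought of a hydrogen hopping between two neighbouring ring carbons. As drawn, H9 leaves C9 and lands on C7, the carbon joined to N4. C9-H9 breaks and C7-H9 forms. C7 already carries a hydrogen, so in the product it holds two. The drawn product bears a formal positive charge on C9 and a formal negative charge on N4. The three reacting atoms H9, C9 and C7 make up a ring of three atoms at the saddle point.

What would the product cost? The forecaster reasoned that C7 would become a saturated carbon and that the cyclic conjugation of the five-membered ring would be cut. It reasoned that a product with separated charges should lie high above the reactant. The forecaster mistakenly thought that the ethynyl group could spread some of the positive charge (as drawn, that charge sits in an in-plane orbital on C9, out of conjugation with the group), and it thought that N4 would be a reasonable home for the negative one. It still expected a strongly uphill step.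

Where would the transition state lie on the way? The forecaster argued that a saddle point should look like the species nearer to it in energy. It therefore expected a late transition state. The new bond to C7 was expected to be close to complete, and the old bond to C9 was expected to be clearly stretched. The bridging hydrogen should then stand closer to C7 than to C9.

How high would the climb be? The forecaster held that a hydrogen passing through a three-centre bridge would find poor overlap. It reasoned that the cut in the ring's conjugation should add to this cost. From these two thoughts it guessed its barrier.

Now the geometry. The hydrogen starts with C9-H9 measuring 1.09 Å at the reactant end of the path. At the saddle point the calculation gives 1.18 Å for C7-H9 and 1.56 Å for C9-H9 at the transition state. The new bond ends up as C7-H9 measuring 1.11 Å at the product end of the path. The saddle point has a single imaginary frequency of 700i cm-1, and of the stretching of the two forming and breaking bonds in the imaginary mode, C9-H9 makes up 92%.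

How far have the bonds changed there? For what comes next, by bond order is meant the Wiberg bond order in the IAO basis, by charge the IAO charge, at B3LYP-D3(BJ)/def2-SVP. The calculation gives C7-H9 with a bond order of 0.66 at the transition state and C9-H9 with a bond order of 0.22. In terms of progress, on average the two forming and breaking bonds stand at 76% of their change in bond order. On the sequence, C9-H9 and C7-H9 are about equally far along at the transition state, and along the path the bonds change in one stage. The ring bonds beside the hopping hydrogen respond as well: the calculation finds C7-N4 with a bond order of 1.16 at the transition state and N4-N1 with a bond order of 1.43.

What charge does the moving hydrogen carry? The calculation puts 0.16 e on H9 at the reactant end of the path and 0.26 e on H9 at the transition state. The carbon it leaves carries -0.32 e on C9.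

Then the energies. A word on convention: energies are given in electronic energy at ωB97M-V/def2-TZVP//B3LYP-D3(BJ)/def2-SVP in the gas phase, unless something else is named, and a barrier is counted from the minimum at the reactant end of the path. The calculation gives a barrier of 86.0 kcal/mol in electronic energy above the minimum at the reactant end of the path at ωB97M-V/def2-TZVP//B3LYP-D3(BJ)/def2-SVP in the gas phase. For the step as a whole it gives a reaction energy of 81.7 kcal/mol in electronic energy between the minima at the two ends of the path at ωB97M-V/def2-TZVP//B3LYP-D3(BJ)/def2-SVP in the gas phase.

The verdicts come guess by guess. On the position of the saddle point: the blind forecast that the transition state would be late holds: the transition state is late. On the forming bond: the blind forecast of 1.28 Å for C7-H9 at the transition state came out 0.10 Å too long, which counts as a hit. On the breaking bond: the forecast of 1.42 Å for C9-H9 came out 0.14 Å too short, which counts as a hit. On the height of the climb: the blind forecast of 74.0 kcal/mol for the barrier in electronic energy above the minimum at the reactant end of the path at ωB97M-V/def2-TZVP//B3LYP-D3(BJ)/def2-SVP in the gas phase came out 12.0 kcal/mol too low.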